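Bonds to make and bonds to break, by atom label, read from this drawing: `C/[N:2]=[N+:6](\C)[N-:9]c1ccccc1F.Br[C:7]#[CH:1]>>C[N:2]1[N:6](C)[N:9](c2ccccc2F)[CH:1]=[C:7]1Br`. The step drawn here, read from left to right, is a 1,3-dipolar cycloaddition of an azimine to an alkyne. Two bonds form, N2-C7 and N9-C1. N2-N6 drops to a single bond. C7-C1, a triple bond in the alkyne, drops to a double bond. No bond breaks as drawn.

The azimine `C/[N:2]=[N+:6](\C)[N-:9]c1ccccc1F` is an open chain of three nitrogens, in the order N2, N6, N9. N2 carries a methyl group and is doubly bonded to N6. N6 carries the formal plus charge and a second methyl group. N9 is joined to N6 by a single bond, carries the formal minus charge and bears a phenyl ring, with a fluorine ortho to the ring carbon attached to N9. The alkyne `[CH:1]#[C:7]Br` has two carbons: C7 carries bromine and C1 carries hydrogen. So the two ends of the nitrogen chain take up the two alkyne carbons: the methyl-bearing N2 bonds to the bromine-bearing C7, and the aryl-bearing N9 bonds to the hydrogen-bearing C1. N6, the middle nitrogen, gains no new neighbour.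

What is new in `C[N:2]1[C:7](Br)=[CH:1][N:9](c2ccccc2F)[N:6]1C` is a five-membered ring, closed through N2-C7 and N9-C1, and the formal charges of the chain are gone as drawn. In that ring N2 and N6 each bear a methyl group, N9 bears the fluorophenyl group, C7 bears the bromine and C1 bears the hydrogen.

Both barriers are electronic energies in the gas phase, counted from the separated molecules, on geometries from B3LYP-D3(BJ)/def2-SVP. From B3LYP-D3(BJ)/def2-SVP to B3LYP-D3(BJ)/def2-TZVP this step's barrier goes from 9.7 kcal/mol to 13.5 kcal/mol: by +3.8 kcal/mol. For that change the class's median is +5.2 kcal/mol over 255 steps computed alike; eight of ten lie between +3.7 kcal/mol and +6.3 kcal/mol; this step lies inside that span. A next step of this class computed alike: its barrier at B3LYP-D3(BJ)/def2-SVP plus the class's median, give or take 1.5 kcal/mol, is what to expect at B3LYP-D3(BJ)/def2-TZVP: it held in eight of ten or more of these steps. Tried on this step: 14.9 kcal/mol expected, 13.5 kcal/mol found at B3LYP-D3(BJ)/def2-TZVP: off by 1.4 kcal/mol, inside the allowance.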